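Which bonds, named by their atom labels, have to be made and broken in `C/[N:9]=[N+:2](\C)[N-:8]C(=O)C(F)(F)F.C[C:7]([N+](=O)[O-])=[CH2:4]>>C[N:9]1[N:2](C)[N:8](C(=O)C(F)(F)F)[C@@:7](C)([N+](=O)[O-])[CH2:4]1`?

As drawn, from left to right, this step is a 1,3-dipolar cycloaddition of an azimine to an alkene.

Two bonds form, N9-C4 and N8-C7, and neither has a counterpart on the left of the arrow. Nothing is drawn as severed outright. N9-N2 drops to a single bond, and C4-C7 drops to a single bond.

What are the two molecules on the left? One is the azimine `C/[N:9]=[N+:2](\C)[N-:8]C(=O)C(F)(F)F`, an open chain of three nitrogen atoms, N9, N2 and N8, with the formal positive charge on N2 and the formal negative charge on N8. The other is the alkene `[CH2:4]=[C:7](C)[N+](=O)[O-]`, whose double bond joins C7 to C4.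

What stands at the atoms that become bonded? N9 carries a methyl group and meets C4, the methylene end of the alkene. N8 carries the trifluoroacetyl group and meets C7, which bears a methyl group and the nitro group. The middle nitrogen, N2, carries a methyl group of its own.

What stands on the right? There is one molecule, `C[N:9]1[CH2:4][C@:7](C)([N+](=O)[O-])[N:8](C(=O)C(F)(F)F)[N:2]1C`, whose five-membered ring holds three nitrogen atoms and two carbon atoms. The formal charges on N2 and N8 are gone, and each of the three ring nitrogens is drawn neutral. C7 is now a stereocentre, drawn in one configuration.

Geometries, harmonic frequencies and energies are all computed at B3LYP-D3(BJ)/def2-SVP in the gas phase; the class is one in which two molecules become one; both reaction energies are differences between the separate, relaxed molecules of the two sides, product side less reactant side. In electronic energy the reaction energy is -46.7 kcal/mol, with zero-point energy -42.3 kcal/mol: this step's correction comes to +4.4 kcal/mol. Joining two molecules into one turns part of their free motion into vibrations; each vibration holds zero-point energy even at absolute zero, and the product side carries more of that energy. Taking every class together, over 22,029 computed steps in which two molecules become one, none larger than 28 non-hydrogen atoms, the correction has a median of +4.5 kcal/mol, and four in five lie between +3.4 kcal/mol and +5.6 kcal/mol; without a class to go by, the estimate is the electronic reaction energy plus 4.5 kcal/mol, give or take 1.1 kcal/mol. That count is mostly of cycloadditions, though, and a whole class of any kind can lie outside its margin. Narrowed to this class (232 counted steps) the median correction is +4.6 kcal/mol and four in five fall between +4.2 kcal/mol and +5.1 kcal/mol; the step told here stands inside that range. For a further step of the class: add 4.6 kcal/mol to its electronic reaction energy to obtain the one with zero-point energy; margin 0.5 kcal/mol, that range's farthest reach from its median; what the margin covers is the correction's spread, not the error of a reaction energy. For this step the coarser estimate is -42.2 kcal/mol, the computed value -42.3 kcal/mol: 0.1 kcal/mol away, inside the coarser rule's margin of 1.1 kcal/mol. By the class's median, -46.7 kcal/mol plus 4.6 kcal/mol, the estimate for this step is -42.1 kcal/mol: a gap of 0.2 kcal/mol to the computed -42.3 kcal/mol, inside the class's margin of 0.5 kcal/mol; here the coarser rule comes nearer.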